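Start with the drawing, before any energy: `CCOC(=O)[C:1]#[N+:3][O-:6].COC[C:7]#[N:5]>>CCOC(=O)[c:1]1[n:3][o:6][c:7](COC)[n:5]1`. C1 carries the ester group and is triple-bonded to N3. N3 bears the formal plus charge, and O6, bonded to it, bears the formal minus. In the other molecule, C7 carries the methoxymethyl group and is triple-bonded to N5, which has nothing else on it. So each reacting carbon has its group directly attached, and both groups are still there in the product, `CCOC(=O)[c:1]1[n:3][o:6][c:7](COC)[n:5]1`. Two bonds form, C1-N5 and O6-C7. The product's five-membered ring runs C1, N3, O6, C7, N5, with N3 and O6 still joined.

As drawn, from left to right, this step is a 1,3-dipolar cycloaddition of a nitrile oxide to a cyano group.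

At the saddle point the reacting atoms form a ring of five atoms. The saddle point and the minima on both sides were optimised at B3LYP-D3(BJ)/def2-SVP, and each further level in these notes is a single point on those geometries. What I want to keep for later: how high is the barrier at the geometry's own level, how far from that number does each other level land, and what does each give for the reaction energy?

Convention for everything below: unless the sentence names something else, read every energy as electronic energy at B3LYP-D3(BJ)/def2-SVP in the gas phase and every barrier as measured from the separated molecules.

The reference for this step is a 9.1 kcal/mol barrier at B3LYP-D3(BJ)/def2-SVP in the gas phase, in electronic energy, above the separated molecules. For the step as a whole, the reference is a -54.0 kcal/mol reaction energy at B3LYP-D3(BJ)/def2-SVP in the gas phase, in electronic energy, between the separate, relaxed molecules of the two sides.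

Now one functional with three basis sets in turn, beginning with the basis set of the geometry's level. The entry for ωB97X-D/def2-SVP carries a 12.6 kcal/mol barrier at ωB97X-D/def2-SVP//B3LYP-D3(BJ)/def2-SVP in the gas phase, in electronic energy, above the separated molecules. Across the whole step, that entry has a -60.7 kcal/mol reaction energy at ωB97X-D/def2-SVP//B3LYP-D3(BJ)/def2-SVP in the gas phase, in electronic energy, between the separate, relaxed molecules of the two sides. In electronic energy in the gas phase, the change from B3LYP-D3(BJ)/def2-SVP to ωB97X-D/def2-SVP//B3LYP-D3(BJ)/def2-SVP raises the barrier, counted from the separated molecules, by 3.5 kcal/mol.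

Swapping in the second basis set brings a 13.9 kcal/mol barrier at ωB97X-D/6-311+G(d,p)//B3LYP-D3(BJ)/def2-SVP in the gas phase, in electronic energy, above the separated molecules. The whole step then stands at a -55.7 kcal/mol reaction energy at ωB97X-D/6-311+G(d,p)//B3LYP-D3(BJ)/def2-SVP in the gas phase, in electronic energy, between the separate, relaxed molecules of the two sides. In electronic energy in the gas phase, the change from B3LYP-D3(BJ)/def2-SVP to ωB97X-D/6-311+G(d,p)//B3LYP-D3(BJ)/def2-SVP raises the barrier, counted from the separated molecules, by 4.8 kcal/mol.

The third basis set of the series brings a 15.3 kcal/mol barrier at ωB97X-D/def2-TZVP//B3LYP-D3(BJ)/def2-SVP in the gas phase, in electronic energy, above the separated molecules. Beside it goes a -55.2 kcal/mol reaction energy at ωB97X-D/def2-TZVP//B3LYP-D3(BJ)/def2-SVP in the gas phase, in electronic energy, between the separate, relaxed molecules of the two sides. In electronic energy in the gas phase, the change from B3LYP-D3(BJ)/def2-SVP to ωB97X-D/def2-TZVP//B3LYP-D3(BJ)/def2-SVP raises the barrier, counted from the separated molecules, by 6.2 kcal/mol.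

That closes the series. Two other functionals remain, each with one basis set, so what does each give for this saddle point?

Taking PBE0-D3(BJ)/def2-TZVP next, the calculation has an 11.2 kcal/mol barrier at PBE0-D3(BJ)/def2-TZVP//B3LYP-D3(BJ)/def2-SVP in the gas phase, in electronic energy, above the separated molecules. Its figure for the whole step is a -58.3 kcal/mol reaction energy at PBE0-D3(BJ)/def2-TZVP//B3LYP-D3(BJ)/def2-SVP in the gas phase, in electronic energy, between the separate, relaxed molecules of the two sides. In electronic energy in the gas phase, the change from B3LYP-D3(BJ)/def2-SVP to PBE0-D3(BJ)/def2-TZVP//B3LYP-D3(BJ)/def2-SVP raises the barrier, counted from the separated molecules, by 2.1 kcal/mol.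

Last entry in my notes: a 15.5 kcal/mol barrier at M06-2X/def2-TZVP//B3LYP-D3(BJ)/def2-SVP in the gas phase, in electronic energy, above the separated molecules. With it goes a -55.5 kcal/mol reaction energy at M06-2X/def2-TZVP//B3LYP-D3(BJ)/def2-SVP in the gas phase, in electronic energy, between the separate, relaxed molecules of the two sides. In electronic energy in the gas phase, the change from B3LYP-D3(BJ)/def2-SVP to M06-2X/def2-TZVP//B3LYP-D3(BJ)/def2-SVP raises the barrier, counted from the separated molecules, by 6.4 kcal/mol.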